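We begin at the reactant end of the path, where every bond stands as drawn on the left of this scheme: `[CH:9]#[N+:2][O-:5].O=C1C=CC(=O)[CH:4]=[C:6]1Br>>O=C1C=CC(=O)[C@H:4]2[CH:9]=[N:2][O:5][C@@:6]12Br`. The step drawn here, read from left to right, is a 1,3-dipolar cycloaddition of a nitrile oxide to an alkene.

Let us read the left side slowly, one partner at a time. The nitrile oxide `[CH:9]#[N+:2][O-:5]` is a chain of three heavy atoms: C9 carries one hydrogen and is triple-bonded to N2, N2 bears a positive formal charge, and O5, single-bonded to N2, bears a negative one. The other partner `O=C1C=CC(=O)[CH:4]=[C:6]1Br` is a six-membered ring of carbon atoms with two carbonyl groups and two carbon-carbon double bonds. The double bond that reacts is C4-C6: C4 carries a hydrogen, and C6 carries the bromine. Each of these two atoms has a carbonyl carbon as its other ring neighbour.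

Now the right side of the board. Two bonds form, C9-C4 and O5-C6. The product carries a new five-membered ring, fused to the six-membered one. C4-C6 drops to a single bond, and C9-N2 is drawn triple on the left and double on the right. The bromine stays on C6, which now carries O5 as well.

We fix our terms for the walk along the path. The level is B3LYP-D3(BJ)/def2-SVP in the gas phase, the energies are given in electronic energy and a barrier is counted from the complex of the two partners, unless something else is named. The bond orders are of Wiberg's kind, in the IAO basis and the charges are IAO charges.

We keep our eyes on two pairs of atoms: C9 with C4, and O5 with C6. 25% into the stretch of the path in which the bonds change, the electronic energy at B3LYP-D3(BJ)/def2-SVP in the gas phase stands at 13.7 kcal/mol above the complex of the two partners; C9-C4 is 2.14 Å long (bond order 0.29), O5-C6 is 2.46 Å long (0.15).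

Where along the stretch does the transition state lie? The transition state is reached at 28% of the stretch of the path in which the bonds change. And how far have the two forming bonds come there? At the transition state the two forming bonds stand, on average, at 27% of their change in bond order; under 40% counts as early and over 60% as late, so it is early; the per cent of the stretch measures something else, the place on the way. Which of the pair C9-C4 and O5-C6 has come further? At the transition state, C9-C4 is further along than O5-C6. How high is the climb to this point? In the calculation it comes out as a 13.9 kcal/mol barrier in electronic energy above the complex of the two partners at B3LYP-D3(BJ)/def2-SVP in the gas phase. Beside it stands a 17.1 kcal/mol barrier in electronic energy above the complex of the two partners at ωB97M-V/def2-TZVP//B3LYP-D3(BJ)/def2-SVP in the gas phase.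

Do C9-C4 and O5-C6 change together, or one after the other? Along the path C9-C4 changes before O5-C6. C9-C4 has made half of its change by 36% of the stretch of the path in which the bonds change, and O5-C6 has made half of its change by 66% of that stretch. The path runs in one stage.

We return now to the two new bonds, C9-C4 and O5-C6, which close the ring. 98% into the stretch of the path in which the bonds change, the electronic energy at B3LYP-D3(BJ)/def2-SVP in the gas phase stands at 22.8 kcal/mol below the complex of the two partners; C9-C4 is 1.52 Å long (bond order 0.97), O5-C6 is 1.54 Å long (0.87). From the point at 98% of that stretch the energy has 4.6 kcal/mol yet to fall to the minimum at the product end of the path. For the step as drawn, the calculation gives a reaction energy of -27.4 kcal/mol in electronic energy between the minima at the two ends of the path at B3LYP-D3(BJ)/def2-SVP in the gas phase. This step's reaction energy is better taken from ωB97M-V/def2-TZVP, which on the same geometries gives -36.6 kcal/mol.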